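`COC(=O)C[C:1]#[N+:6][S-:2].c1csc([CH:4]=[CH2:5])n1>>COC(=O)C[C:1]1=[N:6][S:2][CH2:5][C@@H:4]1c1nccs1`

`Fc1ccccc1[C:1]#[N+:6][S-:2].c1csc([CH:4]=[CH2:5])n1>>Fc1ccccc1[C:1]1=[N:6][S:2][CH2:5][C@H:4]1c1nccs1`

The two reactions shown share their class: either one, taken from left to right as drawn, is a 1,3-dipolar cycloaddition of a nitrile sulfide to an alkene.

Single change between the two: the group on C1. The (methoxycarbonyl)methyl member has a (methoxycarbonyl)methyl group there, the 2-fluorophenyl member a 2-fluorophenyl group.

On the left-hand side of each reaction stand two separate molecules. One is the nitrile sulfide, with the chain C1, N6, S2 and formal charges on N6 (plus) and S2 (minus). The other is the alkene: C4 is bonded to the thiazole ring, at the ring carbon between nitrogen and sulfur, and C5 is a terminal methylene.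

On the right-hand side stands one molecule, with no formal charges. It contains a new five-membered ring. Going round that ring: C1, N6, S2, C5, C4. C1-C4 forms and S2-C5 forms. C1-N6, drawn triple on the left, is drawn double on the right. C4-C5 drops to a single bond. No bond is gone outright. C4 is a stereocentre as drawn on the right.

The changed group sits directly on C1, an atom whose bonds change, on both sides of the reaction. On the right, C1 is a ring atom. In the (methoxycarbonyl)methyl member a methylene carbon is bonded to C1, and the ester carbon is two bonds from C1. In the 2-fluorophenyl member a benzene ring carbon is bonded to C1, and the fluorine stands on the neighbouring ring carbon, three bonds from C1.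

Neither the kind of energy nor the level changes: each number is an electronic reaction energy at B3LYP-D3(BJ)/def2-SVP; two reaction energies within 1.0 kcal/mol of each other are too close to call; otherwise the more negative one is named as the lower; for both members the reaction energy is taken between the separate, relaxed molecules of the two sides, right-hand side less left-hand side; the structures of reactants and products were optimised once, in the gas phase, and both media use them.

The (methoxycarbonyl)methyl member's reaction energy in the gas phase amounts to -45.4 kcal/mol, the 2-fluorophenyl member's to -41.8 kcal/mol: the (methoxycarbonyl)methyl member is lower in reaction energy by 3.6 kcal/mol.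

In a conductor-like polarizable continuum model of toluene the reaction energy of the (methoxycarbonyl)methyl member is -43.6 kcal/mol and that of the 2-fluorophenyl member -40.6 kcal/mol: the (methoxycarbonyl)methyl member is lower in reaction energy by 3.0 kcal/mol.

On paper, the 2-fluorophenyl member's reaction forwards and the (methoxycarbonyl)methyl member's backwards add up to an exchange, whose energy is the 2-fluorophenyl member's reaction energy less the (methoxycarbonyl)methyl member's.

On going from the gas phase to the conductor-like model of toluene the reaction energy of the (methoxycarbonyl)methyl member shifts by +1.8 kcal/mol, the one of the 2-fluorophenyl member by +1.2 kcal/mol: the difference goes from +3.6 kcal/mol to +3.0 kcal/mol, a change of 0.6 kcal/mol.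

The count for this class covers 1,131 pairs built from 621 reactions: one reaction energy shifts by 1.4 kcal/mol and a pair's difference by 0.4 kcal/mol (median sizes); in eight pairs out of ten the difference changes by 0.8 kcal/mol at most; ranking is possible in the gas phase for 879 pairs: in the conductor-like model of toluene the ranking comes out the same in 854, opposite in 1, too close to call in 24; that count includes this pair.

On a further pair from this class, take the difference as it stands in the gas phase and use that value in the conductor-like model of toluene: eight pairs out of ten stay within 0.8 kcal/mol; in 854 of the 879 ranked pairs the lower member stays the same; the 0.4 kcal/mol of a difference compares with 1.4 kcal/mol for a reaction energy on its own: at least double; the 0.8 kcal/mol reflects how the differences scatter, not how accurate the continuum model is.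

Carried over unchanged, this pair's difference would be off by 0.6 kcal/mol, within the 0.8 kcal/mol allowed; the ranking is the same both times: the (methoxycarbonyl)methyl member lies lower in the gas phase and in the conductor-like model of toluene.

How often such an estimate holds was counted on some computed cases of the class; for further cases it may hold less often.

With the geometries unchanged, a better level, ωB97M-V/def2-TZVP, gives gas-phase reaction energies of -53.7 kcal/mol for the (methoxycarbonyl)methyl member and -50.6 kcal/mol for the 2-fluorophenyl member.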